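In `CCC(=O)c1cc[n:7]cc1.C[C:8](=[O:9])[O:6][OH:2]>>CCC(=O)c1cc[n+:7]([O-:2])cc1.C[C:8]([OH:9])=[O:6]`, the bonds N7-O2 and H2-O9 have to form, and the bonds O2-H2 and O2-O6 have to break. As drawn, from left to right, this step is an oxidation of a pyridine at nitrogen to its N-oxide by a peracid. The reacting nitrogen N7 stands in a six-membered ring and carries no oxygen on the left; on the right it bears O2, with a formal positive charge on N7 and a formal negative charge on O2. In the peracid, O2 holds H2 and is joined to O6, and O6 is joined to C8. On the right, the former H2 sits on O9. O6-C8 rises to a double bond, and C8-O9 drops to a single bond.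

The saddle point and the minima on both sides were optimised at B3LYP-D3(BJ)/def2-SVP in the gas phase, and every other level below is a single point on those geometries. How high is the barrier at the level of the geometry? What does each other level give for the barrier and the reaction energy, and how large is each shift against the level of the geometry?

Unless something else is named, an energy here is an electronic energy at B3LYP-D3(BJ)/def2-SVP in the gas phase, and a barrier is counted from the separated molecules. The calculation gives the step a 15.0 kcal/mol barrier above the separated molecules, in electronic energy at B3LYP-D3(BJ)/def2-SVP in the gas phase and a reaction energy of -28.3 kcal/mol between the separate, relaxed molecules of the two sides, in electronic energy at B3LYP-D3(BJ)/def2-SVP in the gas phase.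

The first single point keeps the basis set of the geometry's level. It yields an 18.2 kcal/mol barrier above the separated molecules, in electronic energy at B3LYP/def2-SVP//B3LYP-D3(BJ)/def2-SVP in the gas phase and a reaction energy of -28.0 kcal/mol between the separate, relaxed molecules of the two sides, in electronic energy at B3LYP/def2-SVP//B3LYP-D3(BJ)/def2-SVP in the gas phase. With B3LYP-D3(BJ)/def2-SVP as the reference, B3LYP/def2-SVP//B3LYP-D3(BJ)/def2-SVP gives a barrier, counted from the separated molecules, that is 3.2 kcal/mol higher, in electronic energy in the gas phase.

In the second single point, the basis set is what changes. Computed here are a 15.9 kcal/mol barrier above the separated molecules, in electronic energy at B3LYP-D3(BJ)/def2-TZVP//B3LYP-D3(BJ)/def2-SVP in the gas phase and a reaction energy of -27.3 kcal/mol between the separate, relaxed molecules of the two sides, in electronic energy at B3LYP-D3(BJ)/def2-TZVP//B3LYP-D3(BJ)/def2-SVP in the gas phase. With B3LYP-D3(BJ)/def2-SVP as the reference, B3LYP-D3(BJ)/def2-TZVP//B3LYP-D3(BJ)/def2-SVP moves the barrier, counted from the separated molecules, by no more than 0.9 kcal/mol, which counts as about the same, in electronic energy in the gas phase.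

The next pair of levels shares one functional and differs in basis set. Its first member gives a 27.9 kcal/mol barrier above the separated molecules, in electronic energy at M06-2X/6-31G(d)//B3LYP-D3(BJ)/def2-SVP in the gas phase and a reaction energy of -23.4 kcal/mol between the separate, relaxed molecules of the two sides, in electronic energy at M06-2X/6-31G(d)//B3LYP-D3(BJ)/def2-SVP in the gas phase. With B3LYP-D3(BJ)/def2-SVP as the reference, M06-2X/6-31G(d)//B3LYP-D3(BJ)/def2-SVP gives a barrier, counted from the separated molecules, that is 12.9 kcal/mol higher, in electronic energy in the gas phase. Its second member yields a 26.5 kcal/mol barrier above the separated molecules, in electronic energy at M06-2X/6-311+G(d,p)//B3LYP-D3(BJ)/def2-SVP in the gas phase and a reaction energy of -26.3 kcal/mol between the separate, relaxed molecules of the two sides, in electronic energy at M06-2X/6-311+G(d,p)//B3LYP-D3(BJ)/def2-SVP in the gas phase. With B3LYP-D3(BJ)/def2-SVP as the reference, M06-2X/6-311+G(d,p)//B3LYP-D3(BJ)/def2-SVP gives a barrier, counted from the separated molecules, that is 11.5 kcal/mol higher, in electronic energy in the gas phase.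

The last single point pairs a further functional with the basis set of the second single point. The calculation there arrives at a 25.1 kcal/mol barrier above the separated molecules, in electronic energy at ωB97M-V/def2-TZVP//B3LYP-D3(BJ)/def2-SVP in the gas phase and a reaction energy of -23.2 kcal/mol between the separate, relaxed molecules of the two sides, in electronic energy at ωB97M-V/def2-TZVP//B3LYP-D3(BJ)/def2-SVP in the gas phase. With B3LYP-D3(BJ)/def2-SVP as the reference, ωB97M-V/def2-TZVP//B3LYP-D3(BJ)/def2-SVP gives a barrier, counted from the separated molecules, that is 10.1 kcal/mol higher, in electronic energy in the gas phase.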